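How far along its path does the saddle point of this step lie, and where does that place the step among its like?

Begin at the reactant end of the path, where no bond has started to change. The molecule there is `C1CCC([C:1]2=[CH:3][CH2:6]C[CH2:8]2)C1`, a cyclopentene ring that bears a cyclopentyl group. The whole reaction as drawn is `C1CCC([C:1]2=[CH:3][CH2:6]C[CH2:8]2)C1>>C1CCC([C:1]2=[CH:8]C[CH:6]=[CH:3]2)C1.[H][H]`. The step drawn here, read from left to right, is a loss of dihydrogen from a five-membered ring (a 1,4-elimination across the ring).

The ring of the reactant holds five carbons: C1, C3, C6, C8 and one unlabelled methylene carbon. C1 and C3 carry its double bond. C1 has no hydrogen of its own and bears the cyclopentyl group, while C3 bears one hydrogen. C3 is joined to C6, C1 is joined to C8, and the unlabelled methylene carbon links C6 to C8. Both C6 and C8 are methylene carbons as well. C6 holds H6 and another hydrogen, which stays on it; C8 holds H8 and another hydrogen, which stays on it. Read along the chain C6, C3, C1, C8, the two carbons that give up hydrogen are the ends of four carbons with the double bond in the middle. Read the other way round the ring, one methylene carbon lies between them.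

Now the changes, all in the same step. H8-C8 breaks and C6-H6 breaks. H8-H6 forms, and the two hydrogens leave as the molecule `[H][H]`. Inside the ring, C8-C1 rises to a double bond, C3-C6 rises to a double bond, and C1-C3 drops to a single bond. The other product, `[CH:6]1=[CH:3][C:1](C2CCCC2)=[CH:8]C1`, is thus a cyclopentadiene: its two double bonds are joined through C1 and C3, and the unlabelled carbon remains a methylene carbon between C8 and C6.

The cyclopentyl group stays on C1, and none of its own bonds changes. As drawn, the two ends of the chain differ in their neighbours. C8 stands next to C1, the carbon with the cyclopentyl group, and C6 stands next to C3, the carbon with a hydrogen.

Energies are electronic, at B3LYP-D3(BJ)/def2-SVP in the gas phase, counted from the minimum at the reactant end of the path; how far a bond has come means the share made of its change in Wiberg bond order between the path's two ends. The step has a barrier of 61.3 kcal/mol and a reaction energy of +31.3 kcal/mol. The saddle point in numbers: H8-H6 0.99 Å (bond order 0.48), H8-C8 1.57 Å (bond order 0.40) and C6-H6 1.57 Å (bond order 0.40). 55%: so far, on the mean, the three forming and breaking bonds have come at the saddle point; over 128 steps of the class, computed alike, the median is 47%, and the middle eight tenths run from 45% to 55%: this step lies at the upper edge of that span, within a point of its end. Cut in two at their median reaction energy, +10.1 kcal/mol, these steps part so: the less uphill half has its saddle points at a median of 45%, the other half at 48%: in this class the bonds have come less far at the saddle points of the less uphill steps; this step is of the more uphill half. Three classes, computed alike and ordered by their median reaction energies, each with that median and, behind it, the median of how far the bonds have come at its saddle points: a 1,3-dipolar cycloaddition of an azomethine imine to an alkene, 120 steps: -37.5 kcal/mol, 31%; a 4 pi electrocyclic ring closure of a pentadienyl cation, 43 steps: -19.5 kcal/mol, 29%; this step's class, 128 steps: +10.1 kcal/mol, 47%. On a next step of this step's class allow for 8 points to either side of the class's median: eight of ten or more of its steps lie within that; less far the less uphill that next step is.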